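How high is the barrier for the turn about the central bond of this molecule? We put the structure on the board and read it slowly: `[NH2:7][c:8]1nc2c([cH:6][c:9]1-[c:2]1[c:4](ccc[c:3]1[Cl:1])[Cl:10])c(ncn2)C`. Geometries and energies were computed with OrbMol v2, a neural network potential. We see a fused pair of aromatic rings with ring nitrogens, a methyl group on the outer ring and an amino group on the inner ring, and C9 of that inner ring is bonded to C2 of a dichlorophenyl ring. The bond C9-C2 is the moving part, and the fused rings and the phenyl ring swing about it as the two partners. What happens here is a biaryl-type turn through the plane. Around C9-C2, C8 bears an amino group, C6 bears a hydrogen, C3 bears a chlorine and C4 bears a chlorine. Going through the plane brings C8 past C4 and C6 past C3.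

The drawing leaves several things open, and we write them on the board. How far do the rings come toward one plane at the transition state? Which atoms meet on each edge, and at what distance? Does the bond C9-C2 stretch on the way up, and does the angle at C2 open? How much energy does the whole passage ask for, and does the end sit above the start?

We take the shape first. The angle between the two ring planes is about 85° at the start, 10° at the saddle point and about 80° at the end. The dihedral angle C8-C9-C2-C3 is 174° at the saddle point. Now we look along each edge in turn. On the edge where C8 faces C4, the closest contact at the saddle point is H7···Cl10 at 2.21 Å. On the edge where C6 faces C3, the closest contact at the transition state is H6···Cl1 at 2.30 Å. We look next at the hinge. C9-C2 moves from 1.48 Å at the start to 1.50 Å at the transition state and to 1.48 Å at the end. At the saddle point the angle C9-C2-C3 comes to 121°; it is 122° at the start and 122° at the end. The potential aims to copy ωB97M-V/def2-TZVPD. With the shape on the board, we turn to the numbers for the climb. The scale is gas-phase electronic energy, from the starting minimum, save where noted. We write down a 35.2 kcal/mol barrier in electronic energy and, beside it, a free energy barrier of 36.1 kcal/mol at 298 K (low modes after Grimme). The barrier comes from a single starting conformer. Now we compare the two ends of the path. The end lies at 0.0 kcal/mol in electronic energy against the start, which counts as level. In free energy at 298 K, the end minus the start is 0.0 kcal/mol. One last note goes in the margin of the board. One ring is symmetric about the axis in the drawing, so a turn in the opposite sense brings equivalent atoms together; it was not computed.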